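Let's read the drawing, and you do the looking. Take the ring compound, `O=C1CC[N+:6](=[CH2:9])[N-:8]1`. Its ring has five atoms. N6 carries the positive charge and a double bond out of the ring to C9, a methylene end. N8, right beside N6, carries the negative charge, and its other neighbour in the ring is the carbon of a carbonyl group. So two charged nitrogens stand side by side in the ring. Now the other molecule, `O=C[CH:4]=[CH2:2]`. C2 is a methylene end as well, and C4, at the other end of the double bond, bears the formyl group. Here is the step as drawn: `O=C1CC[N+:6](=[CH2:9])[N-:8]1.O=C[CH:4]=[CH2:2]>>O=C[C@@H:4]1[CH2:9][N:6]2CCC(=O)[N:8]2[CH2:2]1`.

The step drawn here, read from left to right, is a 1,3-dipolar cycloaddition of an azomethine imine to an alkene.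

What does the drawing demand of you? C9-C4 forms and N8-C2 forms. So the methylene end of the ring compound goes to the carbon that bears the formyl group, and the negatively charged nitrogen goes to the methylene end of the other molecule. C9-N6 drops to a single bond, and C4-C2 drops to a single bond. Look at the product, `O=C[C@@H]1CN2CCC(=O)N2C1`: it has two five-membered rings that share both nitrogens. The formyl group stays on its carbon, and the carbonyl group stays in the old ring.

Now walk along the path from the reactant end. To follow the energies, keep this in mind: unless something else is named, an energy here is an electronic energy at B3LYP-D3(BJ)/def2-SVP in the gas phase and a barrier is counted from the complex of the two partners. And for the bonds, the charges are IAO charges and the bond orders are of Wiberg's kind, in the IAO basis. Watch C9 and C4, and N8 and C2. 27% into the stretch of the path in which the bonds change, the electronic energy at B3LYP-D3(BJ)/def2-SVP in the gas phase stands at 7.0 kcal/mol above the complex of the two partners; C9-C4 is 2.62 Å long (bond order 0.10), N8-C2 is 2.35 Å long (0.17).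

Where does the transition state lie? The transition state lies at 52% of the stretch of the path in which the bonds change. Its shape is exo, with the formyl group s-trans to the C4-C2 double bond. How high is that point? The calculation gives an 11.2 kcal/mol barrier at B3LYP-D3(BJ)/def2-SVP in the gas phase, in electronic energy, above the complex of the two partners. Beside it stands a 13.0 kcal/mol barrier at ωB97M-V/def2-TZVP//B3LYP-D3(BJ)/def2-SVP in the gas phase, in electronic energy, above the complex of the two partners.

The path runs in one stage. Do the two new bonds change together or one after the other? Along the path N8-C2 and C9-C4 change together. How far have the two forming bonds come at the transition state? Early or late is judged here by the bond orders: on average the two forming bonds have come 37% of their way at the transition state (early under 40%, late over 60%), which makes it early; the place on the way, in per cent of the stretch, is a second measure.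

Now look at C9 and C4, and at N8 and C2, once more. 52% into the stretch of the path in which the bonds change, the electronic energy at B3LYP-D3(BJ)/def2-SVP in the gas phase stands at 11.2 kcal/mol above the complex of the two partners; C9-C4 is 2.26 Å long (bond order 0.33), N8-C2 is 2.07 Å long (0.41). The point at 52% of that stretch is not the path's end: its energy stands 39.6 kcal/mol above the minimum at the product end of the path. For the step as drawn, you get a reaction energy of -28.4 kcal/mol at B3LYP-D3(BJ)/def2-SVP in the gas phase, in electronic energy, between the minima at the two ends of the path.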